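The reaction as drawn is `Cl[C:1]1=[CH:2][CH2:12][CH2:4][CH:6]=[CH:9]1.C[C:13]#[C:7]C>>Cl[c:1]1[cH:2][cH:12][cH:4][cH:6][cH:9]1.C/[CH:13]=[CH:7]\C`. In the six-membered ring of `Cl[C:1]1=[CH:2][CH2:12][CH2:4][CH:6]=[CH:9]1`, chlorine sits on C1, which carries the double bond C1-C2 and is joined through the single bond C9-C1 to the other double bond, C6-C9. The reacting hydrogens sit on the two neighbouring ring carbons that remain: H12 on C12 and H4 on C4. Each of these carbons carries a further hydrogen, which stays in place, and the hydrogens on C2, C6 and C9 also stand outside the bonds that change. C12 is bonded to C2 and C4 to C6. C1 therefore lies two bonds from C12 and three bonds from C4, so the two reacting ring carbons differ as drawn. Chlorine stays on C1 on both sides of the reaction. In the partner `C[C:13]#[C:7]C`, the triple bond C13-C7 has one methyl group on each carbon, and the two carbons are alike as drawn. Two bonds form, H12-C13 and H4-C7, and two break, H12-C12 and C4-H4. On the right, the ring is drawn as a benzene ring, and C13-C7 is drawn as a double bond with one hydrogen on each carbon.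

The step drawn here, read from left to right, is a transfer of two hydrogens from a cyclohexadiene to an alkyne, drawn as one step.

Unless something else is named, barriers are counted from the complex of the two partners and given in electronic energy, in the gas phase, at B3LYP-D3(BJ)/def2-SVP. The bond orders are of Wiberg's kind, in the IAO basis and the charges are IAO charges.

The atoms to watch are H12, which leaves C12 for C13, and H4, which leaves C4 for C7. Once 2% of the stretch of the path in which the bonds change lies behind, the electronic energy at B3LYP-D3(BJ)/def2-SVP in the gas phase has come to 17.3 kcal/mol above the complex of the two partners; H12-C13 measures 1.95 Å (bond order 0.05), H4-C7 measures 1.95 Å (0.05), H12-C12 measures 1.11 Å (0.88), C4-H4 measures 1.11 Å (0.88).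

Do the two new bonds change together or one after the other, and the two old ones? Along the path H12-C13 and H4-C7 change together, and along the path C4-H4 and H12-C12 change together. Along the path the bonds change in one stage.

Where does the transition state lie? 41% of the stretch of the path in which the bonds change lies before the transition state. How far have the bonds come there? Judged by how far the bond changes have come at the transition state, 36% on average (under 40% early, over 60% late), the transition state is early; the per cent of the stretch says where it lies on the way, which is another measure.

The bonds to H12 and H4 are again the ones to read at this point. Once 41% of the stretch of the path in which the bonds change lies behind, the electronic energy at B3LYP-D3(BJ)/def2-SVP in the gas phase has come to 32.0 kcal/mol above the complex of the two partners; H12-C13 measures 1.48 Å (bond order 0.33), H4-C7 measures 1.48 Å (0.33), H12-C12 measures 1.27 Å (0.59), C4-H4 measures 1.27 Å (0.59). How do the four bonds stand against one another at the transition state? At the transition state, H12-C13, H4-C7, H12-C12 and C4-H4 are about equally far along.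

The height of this saddle point comes out as a 32.0 kcal/mol barrier at B3LYP-D3(BJ)/def2-SVP in the gas phase, in electronic energy, above the complex of the two partners. Beside it stands a 40.9 kcal/mol barrier at ωB97M-V/def2-TZVP//B3LYP-D3(BJ)/def2-SVP in the gas phase, in electronic energy, above the complex of the two partners.

From the point at 41% of the stretch of the path in which the bonds change, the energy has 78.1 kcal/mol yet to fall to the minimum at the product end of the path. The calculation assigns the whole path a reaction energy of -46.1 kcal/mol at B3LYP-D3(BJ)/def2-SVP in the gas phase, in electronic energy, between the minima at the two ends of the path.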